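The question is how the reaction `[CH:6]#[N+:2][CH2-:5].C[C:7]#[C:1]c1cccc(Cl)c1>>C[C:7]1=[C:1](c2cccc(Cl)c2)[CH:6]=[N:2][CH2:5]1` runs along its path, from the two partners to the ring, and how high its barrier stands. The answer starts with the atoms that react.

In `[CH:6]#[N+:2][CH2-:5]` the reacting atoms form a chain of three: C6, N2 and C5. C6 carries one hydrogen and is triply bonded to N2, which bears the formal positive charge. N2 is singly bonded to C5, a methylene end that bears the formal negative charge. In `C[C:7]#[C:1]c1cccc(Cl)c1` the reacting atoms are the two carbons of the triple bond. C1 carries a chlorophenyl group, with the chlorine meta to the point of attachment, and C7 carries a methyl group.

The step drawn here, read from left to right, is a 1,3-dipolar cycloaddition of a nitrile ylide to an alkyne.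

As drawn, two bonds form. C6-C1 is a new bond between the carbon with the hydrogen and the carbon with the chlorophenyl group. C5-C7 is a new bond between the methylene end and the carbon with the methyl group. C1-C7 and N2-C6 are drawn triple on the left and double on the right. The product `C[C:7]1=[C:1](c2cccc(Cl)c2)[CH:6]=[N:2][CH2:5]1` holds a five-membered ring. C1 and C7 keep their groups there, and the formal charges on N2 and C5 are gone.

What the structures leave open is where the transition state lies, how far the forming bonds have come there and how high the barrier is. For the numbers, barriers are counted from the complex of the two partners; unless something else is named they are given in electronic energy, in the gas phase, at B3LYP-D3(BJ)/def2-SVP. In the same way, bond orders are Wiberg bond orders in the IAO basis and charges are IAO charges. Along the path the bonds change in one stage.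

Where does the transition state lie? The transition state comes at 26% of the stretch of the path in which the bonds change. The atoms to look at there are C6 and C1, then C5 and C7. At 26% of the stretch of the path in which the bonds change the electronic energy at B3LYP-D3(BJ)/def2-SVP in the gas phase is 14.7 kcal/mol above the complex of the two partners, with C6-C1 at 2.50 Å (bond order 0.18), C5-C7 at 2.39 Å (0.23).

How far have the two forming bonds come at the transition state, taken as a pair? The two forming bonds have made 20% of their change in bond order at the transition state, on average: by that measure (under 40% early, over 60% late) it is early; where it lies on the way, in per cent of the stretch, is another measure.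

How high is the barrier? For this step the calculation finds a barrier of 14.7 kcal/mol in electronic energy above the complex of the two partners at B3LYP-D3(BJ)/def2-SVP in the gas phase. Right beside it stands a barrier of 15.0 kcal/mol in electronic energy above the complex of the two partners at ωB97M-V/def2-TZVP//B3LYP-D3(BJ)/def2-SVP in the gas phase.

How far have C6-C1 and C5-C7 come near the close of the stretch in which the bonds change? At 98% of the stretch of the path in which the bonds change the electronic energy at B3LYP-D3(BJ)/def2-SVP in the gas phase is 64.1 kcal/mol below the complex of the two partners, with C6-C1 at 1.63 Å (bond order 0.99), C5-C7 at 1.57 Å (0.98). At 98% of that stretch the path is not yet at its end: the energy there lies 19.7 kcal/mol above the minimum at the product end of the path. The calculation assigns the step a reaction energy of -83.8 kcal/mol in electronic energy between the minima at the two ends of the path at B3LYP-D3(BJ)/def2-SVP in the gas phase.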